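`C[N-:8][N+:9]#[C:3]C(F)(F)F.COC[C:4]#[N:6]`

Read as drawn, `C[N-:8][N+:9]#[C:3]C(F)(F)F` carries a methyl group on N8 and a trifluoromethyl group on C3, with N9 between these two atoms. N8 bears a formal negative charge and N9 a formal positive charge; N8 is joined to N9 by a single bond, and N9 to C3 by a triple bond. This molecule is the same partner in all four members of the series. The other partner holds a cyano group, whose carbon is C4 and whose nitrogen is N6. In the methoxymethyl member that partner is `COC[C:4]#[N:6]`, and the whole reaction is drawn as `C[N-:8][N+:9]#[C:3]C(F)(F)F.COC[C:4]#[N:6]>>COC[c:4]1[n:8](C)[n:9][c:3](C(F)(F)F)[n:6]1`.

All four members share this set of reacting atoms. Two new bonds are needed: C3-N6 forms and N8-C4 forms. Each end of the chain of three atoms thus meets one atom of the cyano group, C3 meeting N6 and N8 meeting C4. At the transition state the reacting atoms form a ring of five atoms. The drawn product, `COC[c:4]1[n:6][c:3](C(F)(F)F)[n:9][n:8]1C`, has a five-membered ring of three nitrogens and two carbons, in the sequence N8, N9, C3, N6, C4. The trifluoromethyl group stays on C3 and the methyl group stays on N8, and C4 is bonded to N8 in the ring. The varied group therefore ends up on the ring atom next to the nitrogen with the methyl group.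

What differs from member to member is the group on C4 alone, and that group sits directly on a reacting atom. In the 3,5-difluorophenyl member the partner is `[N:6]#[C:4]c1cc(F)cc(F)c1`, in the 3-chlorophenyl member it is `[N:6]#[C:4]c1cccc(Cl)c1`, and in the propyl member it is `CCC[C:4]#[N:6]`. As drawn, the members fall into two pairs. The 3,5-difluorophenyl and 3-chlorophenyl members put a six-membered carbon ring straight on C4. In both, each halogen stands on a ring carbon separated by one ring carbon from the carbon that holds C4; there are two fluorines in the one and a single chlorine in the other. The methoxymethyl and propyl members put a methylene carbon on C4 and continue as an open chain. In the methoxymethyl member this methylene carbon carries an oxygen, which in turn bears a methyl group; in the propyl member it carries two further carbons. In all four, the atoms of the varied group lie outside the ring that closes.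

Three questions stand open. How high is the barrier in each member, and how wide is the spread of the four? What is the reaction energy of each member? And what does the transition state look like in each: how long are the two forming bonds, and how evenly do they change?

Energies are given in electronic energy at ωB97M-V/def2-TZVP//B3LYP-D3(BJ)/def2-SVP in the gas phase, unless something else is named, and a barrier is counted from the complex of the two partners. The calculation places the four members in rising order of the barrier in electronic energy above the complex of the two partners at ωB97M-V/def2-TZVP//B3LYP-D3(BJ)/def2-SVP in the gas phase: the 3-chlorophenyl member, 12.7 kcal/mol, and the propyl member, 12.7 kcal/mol, and the 3,5-difluorophenyl member, 12.9 kcal/mol, and the methoxymethyl member, 13.0 kcal/mol, about the same. The computed barriers cover a range of 0.3 kcal/mol between the lowest and the highest value of the barrier in electronic energy above the complex of the two partners at ωB97M-V/def2-TZVP//B3LYP-D3(BJ)/def2-SVP in the gas phase in the series.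

Now the energy between the two ends of the path. The computed values run in rising order of the reaction energy in electronic energy between the minima at the two ends of the path at ωB97M-V/def2-TZVP//B3LYP-D3(BJ)/def2-SVP in the gas phase: the methoxymethyl member, -85.9 kcal/mol, and the 3,5-difluorophenyl member, -85.2 kcal/mol, and the 3-chlorophenyl member, -85.0 kcal/mol, about the same; the propyl member, -83.5 kcal/mol.

The next question concerns the geometry of the saddle point, one bond at a time. How long is C3-N6 in each member? In the optimised structures the distances stand in rising order of the length of C3-N6 at the transition state: the propyl member, 2.02 Å, and the 3-chlorophenyl member, 2.03 Å, and the 3,5-difluorophenyl member, 2.05 Å, about the same; the methoxymethyl member, 2.15 Å. And what of N8-C4, the bond from the nitrogen with the methyl group to the carbon with the varied group? The two phenyl members have N8-C4 at 2.46 Å at the transition state of the 3,5-difluorophenyl member and N8-C4 at 2.50 Å at the transition state of the 3-chlorophenyl member. The two open-chain members have N8-C4 at 2.48 Å at the transition state of the propyl member and N8-C4 at 2.32 Å at the transition state of the methoxymethyl member.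

How evenly do the two new bonds change on the way to the saddle point? Bond orders are Wiberg bond orders in the IAO basis, at B3LYP-D3(BJ)/def2-SVP. The four members stand in rising order of the synchronicity at the transition state: the propyl member, 0.64, and the 3-chlorophenyl member, 0.66, and the 3,5-difluorophenyl member, 0.69, about the same; the methoxymethyl member, 0.85.

Where on the path does the saddle point lie? In the calculation, the transition state is early in all four members. How much of the change in bond order has taken place at that point? The two forming bonds have made 16% of their change in bond order on average at the transition state of the methoxymethyl member, and the two forming bonds have made 17% of their change in bond order on average at the transition state of the propyl member. The two forming bonds have made 17% of their change in bond order on average at the transition state of the 3,5-difluorophenyl member, and the two forming bonds have made 17% of their change in bond order on average at the transition state of the 3-chlorophenyl member.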